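`CC[C:3]#[N+:9][O-:8].O=C/[CH:5]=[CH:2]/C(F)(F)F`

What does one group on C2 do to a ring closure in which C2 itself gains a bond?

Both reactions start from `CC[C:3]#[N+:9][O-:8]`. Its partner in the trifluoromethyl member is `O=C/[CH:5]=[CH:2]/C(F)(F)F`, and in the methoxy member `CO/[CH:2]=[CH:5]/C=O`. Each partner has a carbon-carbon double bond between C2 and C5, with a formyl group on C5 and the varied group on C2. C3-C2 forms, O8-C5 forms, and a five-membered ring closes through C3, N9, O8, C5 and C2. The change sits directly on a reacting atom, one that gains a bond, while the formyl group sits on the other reacting carbon in both members. How high is the barrier in each member? What happens at the bond to C2, and what happens at the bond to C5? Where does the step end?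

The barrier comes up now. The level is ωB97M-V/def2-TZVP//B3LYP-D3(BJ)/def2-SVP in the gas phase and the energies are given in electronic energy, unless something else is named; a barrier is counted from the separated molecules. Set side by side, from the trifluoromethyl member to the methoxy member the barrier in electronic energy above the separated molecules at ωB97M-V/def2-TZVP//B3LYP-D3(BJ)/def2-SVP in the gas phase goes up by 8.7 kcal/mol, from 8.0 kcal/mol to 16.7 kcal/mol.

What does each saddle point look like? The varied group stands on C2, and the new bond at C2 is the one to look at now. In the optimised structures, C3-C2 at the transition state of the trifluoromethyl member, 2.17 Å, is longer than that bond at the transition state of the methoxy member, 2.00 Å.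

And the other new bond, at the carbon that carries the formyl group in both members? In the computed geometries, O8-C5 at the transition state of the methoxy member, 2.35 Å, is longer than that bond at the transition state of the trifluoromethyl member, 2.31 Å.

How much bonding has set in at each saddle point? By bond order is meant the Wiberg bond order in the IAO basis, at B3LYP-D3(BJ)/def2-SVP. On average the two forming bonds stand at 27% of their change in bond order at the transition state of the trifluoromethyl member, and on average the two forming bonds stand at 32% of their change in bond order at the transition state of the methoxy member. As for the place on the path, the transition state is early in both members. Inside the methoxy member, at the transition state of the methoxy member, O8-C5 is less advanced than C3-C2.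

How evenly do the two new bonds change in each member? For the two saddle points, the synchronicity at the transition state of the trifluoromethyl member, 0.80, is larger than that at the transition state of the methoxy member, 0.69.

Where does the step end, once the ring stands closed on each side? Both products carry the five-membered ring with its carbon-nitrogen double bond, the formyl group on C5 and the varied group on C2. In the calculation, the reaction energy in electronic energy between the separate, relaxed molecules of the two sides at ωB97M-V/def2-TZVP//B3LYP-D3(BJ)/def2-SVP in the gas phase for the methoxy member, -37.2 kcal/mol, is higher than that for the trifluoromethyl member, -48.6 kcal/mol.

One more pair of barriers belongs to these two saddle points: the barrier in electronic energy above the separated molecules at B3LYP-D3(BJ)/def2-SVP in the gas phase for the trifluoromethyl member, 2.1 kcal/mol, is lower than that for the methoxy member, 11.2 kcal/mol.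

Does the C3-C2 distance at the transition state go along with the barrier here?

In this pair the lower barrier in electronic energy above the separated molecules at ωB97M-V/def2-TZVP//B3LYP-D3(BJ)/def2-SVP in the gas phase goes with the longer C3-C2 distance at the transition state.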